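`CCC(=O)[C:9]1=[C:8](C(=O)OC)[C@@H:7]2O[C@H:2]1[CH:6]=[CH:1]2`

Look at the groups. C9 carries a propanoyl group and C8 a methyl ester group, and these two carbons are joined by a ring double bond. Beside them sit the bridgehead carbons, C2 bonded to C9 and C7 bonded to C8, with an oxygen atom bridging C2 and C7. Each bridgehead also holds one end of the other double bond: C2 is bonded to C6, and C7 to C1.

Here is the step as drawn: `CCC(=O)[C:9]1=[C:8](C(=O)OC)[C@@H:7]2O[C@H:2]1[CH:6]=[CH:1]2>>CCC(=O)[c:9]1[c:8](C(=O)OC)[cH:7]o[cH:2]1.[CH:1]#[CH:6]`

What must change? C7-C1 breaks and C2-C6 breaks, so C1 and C6 leave as one molecule. C6-C1 is drawn double on the left and triple on the right, and the ring of C2, C9, C8, C7 and the oxygen remains as the ring of the product.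

The step drawn here, read from left to right, is a retro-Diels-Alder loss of an alkyne from a 7-oxanorbornadiene to a furan.

The saddle point and the minima on both sides were optimised at B3LYP-D3(BJ)/def2-SVP, and every other level here is a single point on those geometries. So you have three open questions. How high is the barrier at that level? What do the other levels give for this saddle point? And how far does each of them stand from the geometry's own level?

Take the energies now. What follows is electronic energy at B3LYP-D3(BJ)/def2-SVP in the gas phase wherever nothing else is named, with each barrier counted from the reactant at its lowest located minimum. At the geometry's own level, you have a 37.5 kcal/mol barrier in electronic energy above the reactant at its lowest located minimum at B3LYP-D3(BJ)/def2-SVP in the gas phase. What does a change of basis set give? The calculation has a 39.0 kcal/mol barrier in electronic energy above the reactant at its lowest located minimum at B3LYP-D3(BJ)/6-31G(d)//B3LYP-D3(BJ)/def2-SVP in the gas phase. Stay on that basis set and take the next name, and you meet a 40.2 kcal/mol barrier in electronic energy above the reactant at its lowest located minimum at B3LYP/6-31G(d)//B3LYP-D3(BJ)/def2-SVP in the gas phase. And a new name with a new basis set? This saddle point then carries a 38.0 kcal/mol barrier in electronic energy above the reactant at its lowest located minimum at M06-2X/6-311+G(d,p)//B3LYP-D3(BJ)/def2-SVP in the gas phase. Last, back on the basis set of the geometry, comes a 43.8 kcal/mol barrier in electronic energy above the reactant at its lowest located minimum at ωB97X-D/def2-SVP//B3LYP-D3(BJ)/def2-SVP in the gas phase.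

Now the far end of the path, the furan and the alkyne as separate molecules. The geometry's own level has a reaction energy in electronic energy between the separate, relaxed molecules of the two sides at B3LYP-D3(BJ)/def2-SVP in the gas phase that comes to 16.7 kcal/mol. With the basis set changed, you find a reaction energy in electronic energy between the separate, relaxed molecules of the two sides at B3LYP-D3(BJ)/6-31G(d)//B3LYP-D3(BJ)/def2-SVP in the gas phase that comes to 19.9 kcal/mol. The next name on that basis set brings a reaction energy in electronic energy between the separate, relaxed molecules of the two sides at B3LYP/6-31G(d)//B3LYP-D3(BJ)/def2-SVP in the gas phase that comes to 14.0 kcal/mol. Then you have a reaction energy in electronic energy between the separate, relaxed molecules of the two sides at M06-2X/6-311+G(d,p)//B3LYP-D3(BJ)/def2-SVP in the gas phase that comes to 14.7 kcal/mol, and finally a reaction energy in electronic energy between the separate, relaxed molecules of the two sides at ωB97X-D/def2-SVP//B3LYP-D3(BJ)/def2-SVP in the gas phase that comes to 20.3 kcal/mol.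

How far, then, does each barrier stand from the geometry's own level? Go through them in the order you have just heard. In electronic energy in the gas phase, the change from B3LYP-D3(BJ)/def2-SVP to B3LYP-D3(BJ)/6-31G(d)//B3LYP-D3(BJ)/def2-SVP raises the barrier, counted from the reactant at its lowest located minimum, by 1.6 kcal/mol. Next, in electronic energy in the gas phase, the change from B3LYP-D3(BJ)/def2-SVP to B3LYP/6-31G(d)//B3LYP-D3(BJ)/def2-SVP raises the barrier, counted from the reactant at its lowest located minimum, by 2.8 kcal/mol. For the third, in electronic energy in the gas phase, the change from B3LYP-D3(BJ)/def2-SVP to M06-2X/6-311+G(d,p)//B3LYP-D3(BJ)/def2-SVP moves the barrier, counted from the reactant at its lowest located minimum, by 0.5 kcal/mol, which counts as about the same. And for the last, in electronic energy in the gas phase, the change from B3LYP-D3(BJ)/def2-SVP to ωB97X-D/def2-SVP//B3LYP-D3(BJ)/def2-SVP raises the barrier, counted from the reactant at its lowest located minimum, by 6.4 kcal/mol.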